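`CC(=O)[N:6]=[S@@:8](c1cccc(C#N)c1)[CH2:5][CH:4]=[CH2:3]`

What sits at the reacting atoms, as drawn? Sulfur S8 carries an aryl ring with a cyano group, a double bond to N6, and the allyl chain through C5. N6 carries an acetyl group. At the other end of the chain, C3 is the terminal carbon of the double bond to C4. The reaction as drawn is `CC(=O)[N:6]=[S@@:8](c1cccc(C#N)c1)[CH2:5][CH:4]=[CH2:3]>>CC(=O)[N:6]([CH2:3][CH:4]=[CH2:5])[S:8]c1cccc(C#N)c1`.

As drawn, from left to right, this step is a [2,3] rearrangement of an allyl sulfilimine to an N-allyl sulfenamide.

What has to change? C3-N6 forms and C5-S8 breaks, while C4-C5 rises to a double bond and C3-C4 drops to a single bond. What might that cost? The forecaster reasoned that the sulfur-nitrogen link was an ylide-like polar bond. It thought the nitrogen would be nucleophilic and the C5-S8 bond weak. The forecaster argued that the acetyl group would raise the barrier a little by tying up the nitrogen lone pair. The cyano group should make sulfur a better leaving group and compensate for that. And the energy of the whole step? The forecaster judged that a weak ylide-type double bond and a weak C5-S8 bond would give way to a normal sulfur-nitrogen single bond and a strong C3-N6 bond. The step should therefore run clearly downhill.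

Before any number is accepted, what exactly is being counted? Energies are given in electronic energy at ωB97M-V/def2-TZVP//B3LYP-D3(BJ)/def2-SVP in the gas phase, unless something else is named, and a barrier is counted from the reactant at its lowest located minimum.

How high, then, is the climb? For this saddle point the calculation finds a barrier of 21.4 kcal/mol in electronic energy above the reactant at its lowest located minimum at ωB97M-V/def2-TZVP//B3LYP-D3(BJ)/def2-SVP in the gas phase. The blind forecast of 22.0 kcal/mol for the barrier in electronic energy above the reactant at its lowest located minimum at ωB97M-V/def2-TZVP//B3LYP-D3(BJ)/def2-SVP in the gas phase came out 0.6 kcal/mol too high, which counts as a hit.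

Does that figure survive a change of functional on the same structures? With the saddle point and the minima on both sides kept as optimised at B3LYP-D3(BJ)/def2-SVP, the barrier in electronic energy above the reactant at its lowest located minimum in the gas phase comes to 11.4 kcal/mol at B3LYP-D3(BJ)/def2-SVP, 20.0 kcal/mol at M06-2X/def2-TZVP, 14.6 kcal/mol at PBE0-D3(BJ)/def2-SVP and 21.4 kcal/mol at ωB97M-V/def2-TZVP. What does each of two other levels do to the figure from the geometry's own level? Set against B3LYP-D3(BJ)/def2-SVP, M06-2X/def2-TZVP//B3LYP-D3(BJ)/def2-SVP raises the barrier, counted from the reactant at its lowest located minimum, by 8.6 kcal/mol, both in electronic energy in the gas phase. Set against B3LYP-D3(BJ)/def2-SVP, PBE0-D3(BJ)/def2-SVP//B3LYP-D3(BJ)/def2-SVP raises the barrier, counted from the reactant at its lowest located minimum, by 3.2 kcal/mol, both in electronic energy in the gas phase.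

Where does the step lead? The path ends with a reaction energy of -20.6 kcal/mol in electronic energy between the minima at the two ends of the path at ωB97M-V/def2-TZVP//B3LYP-D3(BJ)/def2-SVP in the gas phase. The same path shows a reaction energy of -27.1 kcal/mol in electronic energy between the minima at the two ends of the path at B3LYP-D3(BJ)/def2-SVP in the gas phase. The calculation also reports a reaction energy of -24.0 kcal/mol in electronic energy between the separate, relaxed molecules of the two sides at ωB97M-V/def2-TZVP//B3LYP-D3(BJ)/def2-SVP in the gas phase. The blind forecast of -21.0 kcal/mol for the reaction energy in electronic energy between the separate, relaxed molecules of the two sides at ωB97M-V/def2-TZVP//B3LYP-D3(BJ)/def2-SVP in the gas phase came out 3.0 kcal/mol too high.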